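`C[Se@:7](=[O:9])[C:5](C)(C)[CH2:8]c1c(F)c(F)c(F)c(F)c1F`

Notes to self on this one. Se7 carries a methyl group, a double bond to O9 and a single bond to C5. C5 has two methyl groups of its own and is joined to C8. C8 is a methylene carbon: it holds H8, a second hydrogen and a pentafluorophenyl ring. The step as drawn: `C[Se@:7](=[O:9])[C:5](C)(C)[CH2:8]c1c(F)c(F)c(F)c(F)c1F>>C[Se:7][OH:9].C[C:5](C)=[CH:8]c1c(F)c(F)c(F)c(F)c1F`. The step drawn here, read from left to right, is a selenoxide syn elimination.

Reading the two sides against each other: H8-O9 forms, H8-C8 breaks and C5-Se7 breaks. C8-C5 rises to a double bond, and Se7-O9 drops to a single bond. What should this cost, from the structures alone? The forecaster pictured a polarized selenium-oxygen bond, a basic oxygen and a weak carbon-selenium bond. The forecaster reasoned that the five fluorines would make H8 more acidic. It argued that conjugation of the new alkene with the ring would help the transition state as well. The forecaster thought that the bent path of the moving hydrogen would still cost something. The reaction should release energy, since a strong oxygen-hydrogen bond and a conjugated double bond would replace a weak carbon-selenium bond and a benzylic carbon-hydrogen bond.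

Convention before any energy: what follows is electronic energy at ωB97M-V/def2-TZVP on geometries from B3LYP-D3(BJ)/def2-SVP in the gas phase, with each barrier counted from the reactant at its lowest located minimum, wherever nothing else is named. The saddle point then stands at a barrier of 24.1 kcal/mol above the reactant at its lowest located minimum, in electronic energy at ωB97M-V/def2-TZVP//B3LYP-D3(BJ)/def2-SVP in the gas phase. The blind forecast of 16.0 kcal/mol for the barrier in electronic energy above the reactant at its lowest located minimum at ωB97M-V/def2-TZVP//B3LYP-D3(BJ)/def2-SVP in the gas phase lies 8.1 kcal/mol under the calculated value.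

Now the same saddle point in other kinds of energy, one at a time. The first stop past the bare value is a barrier of 20.7 kcal/mol above the reactant at its lowest located minimum, in electronic energy with zero-point energy at ωB97M-V/def2-TZVP//B3LYP-D3(BJ)/def2-SVP in the gas phase. The next stop is a barrier of 20.6 kcal/mol above the reactant at its lowest located minimum, in enthalpy at ωB97M-V/def2-TZVP//B3LYP-D3(BJ)/def2-SVP in the gas phase. The harmonic treatment brings a barrier of 20.7 kcal/mol above the reactant at its lowest located minimum, in free energy (harmonic, 1 atm) at ωB97M-V/def2-TZVP//B3LYP-D3(BJ)/def2-SVP in the gas phase. Switching the standard state brings a barrier of 20.7 kcal/mol above the reactant at its lowest located minimum, in free energy (harmonic, 1 M) at ωB97M-V/def2-TZVP//B3LYP-D3(BJ)/def2-SVP in the gas phase. Treating the low modes after Grimme gives a barrier of 20.6 kcal/mol above the reactant at its lowest located minimum, in free energy (low modes after Grimme, 1 atm) at ωB97M-V/def2-TZVP//B3LYP-D3(BJ)/def2-SVP in the gas phase. Switching the standard state once again gives a barrier of 20.6 kcal/mol above the reactant at its lowest located minimum, in free energy (low modes after Grimme, 1 M) at ωB97M-V/def2-TZVP//B3LYP-D3(BJ)/def2-SVP in the gas phase.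

Then the starting point of the count. Back in electronic energy, the minimum at the reactant end of the path is a zero of its own, and it carries a barrier of 23.6 kcal/mol above the minimum at the reactant end of the path, in electronic energy at ωB97M-V/def2-TZVP//B3LYP-D3(BJ)/def2-SVP in the gas phase.

Last question: where does the step lead? The path closes with a -9.3 kcal/mol reaction energy between the minima at the two ends of the path, in electronic energy at B3LYP-D3(BJ)/def2-SVP in the gas phase. Its two ends also show a -6.1 kcal/mol reaction energy between the minima at the two ends of the path, in electronic energy at ωB97M-V/def2-TZVP//B3LYP-D3(BJ)/def2-SVP in the gas phase. The separated species have a 0.2 kcal/mol reaction energy between the separate, relaxed molecules of the two sides, in electronic energy at ωB97M-V/def2-TZVP//B3LYP-D3(BJ)/def2-SVP in the gas phase. The blind forecast of -15.0 kcal/mol for the reaction energy in electronic energy between the separate, relaxed molecules of the two sides at ωB97M-V/def2-TZVP//B3LYP-D3(BJ)/def2-SVP in the gas phase lies 15.2 kcal/mol under the calculated value.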